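Notes to self on a forecast-versus-calculation check. The forecaster could see the structures, the list of bonds that change, the method and the medium. It could see no energy, no length and no bond order from the calculation.

The step as drawn is `NN[C:7](O[CH2:2][CH:1](O)[CH3:6])=[O:4]>>O[CH:1]=[CH2:6].NN[C:7]1([OH:4])O[CH2:2]1`. The reactant `[CH3:6][CH:1](O)[CH2:2]O[C:7](=[O:4])NN` carries a methyl carbon C6 and a hydroxyl group on C1, and C1 is bonded to the methylene carbon C2, which hangs on the ester oxygen. In the step C1-C2 breaks and C2-C7 forms, so C2, C7 and the ester oxygen make a three-membered ring. C6-H6 breaks and O4-H6 forms, which puts a hydroxyl group on C7. The pieces that come apart are `[CH2:6]=[CH:1]O` and `NN[C:7]1([OH:4])[CH2:2]O1`. The reacting atoms C1, C2, C7, O4, H6 and C6 form a ring of six atoms.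

Now the forecast. The forecaster reasoned that the breaking carbon-carbon bond was an ordinary single bond between saturated carbons. It reasoned that the new bond would close a small ring on a carbon already bearing three heteroatoms. The forecaster argued that the hydrogen would have to leave an unactivated methyl carbon. It thought that turning the carbonyl carbon tetrahedral should cost stabilisation from the neighbouring lone pairs. From all this the forecaster expected a very high barrier. The forecaster judged that the products should lie above the reactant, so it expected a late transition state. It expected C2-C7 there to be shortened from a nonbonded contact but not yet a full bond. The hydrogen was expected to sit roughly midway, leaning toward O4.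

Now the calculation, geometry to begin with. The saddle point has C2-C7 at 1.63 Å and O4-H6 at 1.42 Å and C1-C2 at 2.42 Å and C6-H6 at 1.23 Å at the transition state. For reference, the ends of the path show C1-C2 measuring 1.53 Å at the reactant end of the path and C2-C7 measuring 1.47 Å at the product end of the path. The calculation also gives a single imaginary frequency of 759i cm-1, and of the stretching of the four forming and breaking bonds in the imaginary mode, O4-H6 makes up 59%.

A convention for what comes next: bond orders are Wiberg bond orders in the IAO basis and charges are IAO charges. On the carbon skeleton, C1-C2 has covered 78% of the way to its product bond order at the transition state, and C2-C7 has covered 70% of the way to its product bond order. On the hydrogen transfer, C6-H6 has covered 37% of the way to its product bond order, and O4-H6 has covered 34% of the way to its product bond order. Comparing skeleton with hydrogen, at the transition state, C1-C2 is further along than C6-H6, and at the transition state, O4-H6 is less advanced than C2-C7. Averaged over all four, the four forming and breaking bonds have made 55% of their change in bond order on average at the transition state. As for the sequence, along the path C6-H6 lags behind C1-C2, and the path has a single stage.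

Energies need a convention too: unless something else is named, an energy here is an electronic energy at B3LYP-D3(BJ)/def2-SVP in the gas phase, and a barrier is counted from the minimum at the reactant end of the path. The calculation gives a barrier of 98.2 kcal/mol in electronic energy above the minimum at the reactant end of the path at B3LYP-D3(BJ)/def2-SVP in the gas phase. Checking the other functionals, on this one geometry the barrier in electronic energy above the minimum at the reactant end of the path in the gas phase comes to 101.7 kcal/mol at M06-2X/def2-TZVP, 102.4 kcal/mol at ωB97M-V/def2-TZVP and 98.2 kcal/mol at B3LYP-D3(BJ)/def2-SVP. Across the step the calculation gives a reaction energy of 55.8 kcal/mol in electronic energy between the minima at the two ends of the path at B3LYP-D3(BJ)/def2-SVP in the gas phase.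

Item by item, then. On the barrier: the blind forecast of 75.0 kcal/mol for the barrier in electronic energy above the minimum at the reactant end of the path at B3LYP-D3(BJ)/def2-SVP in the gas phase came out 23.2 kcal/mol too low. On the position of the saddle point: the blind forecast that the transition state would be late does not hold: the saddle point is central. On the new carbon-carbon bond: the blind forecast of 2.05 Å for C2-C7 at the transition state came out 0.42 Å too long. On the new bond to hydrogen: the forecast of 1.25 Å for O4-H6 came out 0.17 Å too short.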